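Let us start with what is on the board, `COC(=O)C[N+:3](=[CH2:1])[O-:4].CC(=O)O[CH:9]=[CH2:7]>>COC(=O)C[N:3]1[CH2:1][CH2:7][C@@H:9](OC(C)=O)[O:4]1`, and read off the groups at the reacting atoms. On the left, N3 carries O4, the doubly bonded methylene C1, and a methylene bearing the methyl ester group. C1 itself bears only hydrogens. On the alkene, C9 bears the acetoxy group through its oxygen, and C7 is a bare methylene end.

As drawn, from left to right, this step is a 1,3-dipolar cycloaddition of a nitrone to an alkene.

C1-C7 forms and O4-C9 forms, which closes a five-membered ring of N3, C1, C7, C9 and O4, with the acetoxy group on C9 and the ester arm on N3. C1-N3 drops to a single bond, and C7-C9 drops to a single bond. The saddle point we are looking at is endo, and its reacting atoms form a ring of five atoms.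

The saddle point and the minima on both sides are optimised at B3LYP-D3(BJ)/def2-SVP, and each other level here is a single point on those structures. How high is the barrier at the geometry's own level? What energy separates the two sides? And what does each other level give for the same two quantities?

Unless the sentence names something else, read every energy as electronic energy at B3LYP-D3(BJ)/def2-SVP in the gas phase and every barrier as measured from the separated molecules. The optimised structures give a 5.5 kcal/mol barrier in electronic energy above the separated molecules at B3LYP-D3(BJ)/def2-SVP in the gas phase. Across the whole step we have a reaction energy of -39.8 kcal/mol in electronic energy between the separate, relaxed molecules of the two sides at B3LYP-D3(BJ)/def2-SVP in the gas phase.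

Now we keep the basis set, bring in another functional, and on those geometries get an 8.5 kcal/mol barrier in electronic energy above the separated molecules at ωB97X-D/def2-SVP//B3LYP-D3(BJ)/def2-SVP in the gas phase. For the whole step we write down a reaction energy of -46.2 kcal/mol in electronic energy between the separate, relaxed molecules of the two sides at ωB97X-D/def2-SVP//B3LYP-D3(BJ)/def2-SVP in the gas phase. Set against B3LYP-D3(BJ)/def2-SVP, ωB97X-D/def2-SVP//B3LYP-D3(BJ)/def2-SVP raises the barrier, counted from the separated molecules, by 3.0 kcal/mol; both barriers are in electronic energy in the gas phase.

Next on the board, with another functional and another basis set, the same geometries carry a 10.0 kcal/mol barrier in electronic energy above the separated molecules at PBE0-D3(BJ)/def2-TZVP//B3LYP-D3(BJ)/def2-SVP in the gas phase. The two sides are separated by a reaction energy of -40.3 kcal/mol in electronic energy between the separate, relaxed molecules of the two sides at PBE0-D3(BJ)/def2-TZVP//B3LYP-D3(BJ)/def2-SVP in the gas phase. Set against B3LYP-D3(BJ)/def2-SVP, PBE0-D3(BJ)/def2-TZVP//B3LYP-D3(BJ)/def2-SVP raises the barrier, counted from the separated molecules, by 4.5 kcal/mol; both barriers are in electronic energy in the gas phase.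

On the same geometries once again, with a functional and a basis set of its own, we now have an 11.8 kcal/mol barrier in electronic energy above the separated molecules at M06-2X/6-311+G(d,p)//B3LYP-D3(BJ)/def2-SVP in the gas phase. The step as a whole carries a reaction energy of -44.0 kcal/mol in electronic energy between the separate, relaxed molecules of the two sides at M06-2X/6-311+G(d,p)//B3LYP-D3(BJ)/def2-SVP in the gas phase. Set against B3LYP-D3(BJ)/def2-SVP, M06-2X/6-311+G(d,p)//B3LYP-D3(BJ)/def2-SVP raises the barrier, counted from the separated molecules, by 6.3 kcal/mol; both barriers are in electronic energy in the gas phase.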